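Look at the two drawings in front of you. The first ketene, `O=[C:5]=[CH:3]Br`, carries a bromine on C3, and the second, `C[CH:3]=[C:5]=O`, carries a methyl group on that same atom. Each meets the same aldehyde, `[O:2]=[CH:6]c1ccc(F)cc1`, with C6 as its carbonyl carbon and O2 as its oxygen. The central ketene carbon is C5, and it carries the ketene oxygen. Which bonds must change? C3-C6 forms and C5-O2 forms in the same step. C3-C5 is a double bond in the ketene and C6-O2 is a double bond in the aldehyde, and each drops to a single bond in the product. The drawn product of the bromo member, `O=[C:5]1[O:2][C@H:6](c2ccc(F)cc2)[C@H:3]1Br`, holds a four-membered ring. So where does the change sit? The varied group stands directly on C3, and C3 is one end of a new bond. The fluorophenyl group is the same in both pairs.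

What might you expect from the drawings alone? The forecaster reasoned that the barrier would hang mostly on how electrophilic C5 was. It expected bromine to pull electron density out of the cumulene by induction, lowering the ketene's empty orbital and making C5 more electron-poor. It expected methyl to do the reverse, donating into the cumulene and stabilising the starting ketene. The forecaster concluded that the bromo member would have the lower barrier. It guessed a size for the gap as well.

Unless something else is named, an energy here is an electronic energy at ωB97M-V/def2-TZVP on geometries from B3LYP-D3(BJ)/def2-SVP in the gas phase, and a barrier is counted from the separated molecules. The blind forecast that the bromo member would have the lower barrier holds: the barrier in electronic energy above the separated molecules at ωB97M-V/def2-TZVP//B3LYP-D3(BJ)/def2-SVP in the gas phase for the methyl member, 22.1 kcal/mol, is higher than that for the bromo member, 17.0 kcal/mol. And the size? The blind forecast of 3.0 kcal/mol for the gap by which the bromo member would lie below the other, both barriers taken in electronic energy above the separated molecules at ωB97M-V/def2-TZVP//B3LYP-D3(BJ)/def2-SVP in the gas phase, came out 2.1 kcal/mol too small. What, then, does swapping the bromine for the methyl group do? The barrier in electronic energy above the separated molecules at ωB97M-V/def2-TZVP//B3LYP-D3(BJ)/def2-SVP in the gas phase of the methyl member lies 5.1 kcal/mol above that of the bromo member.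

Now turn to the transition state of each member. Which bonds do you ask about? C3-C6 stands on the atom that carries the varied group, and C5-O2 sits on C5, the neighbour of C3. By bond order is meant the Wiberg bond order in the IAO basis, at B3LYP-D3(BJ)/def2-SVP. The two members are about the same in the C3-C6 distance, the C5-O2 distance, the share of its change in bond order that C3-C6 has made and the share of its change in bond order that C5-O2 has made, all at the transition state. Next, take the two bonds within each member. C5-O2 is further along than C3-C6 at the transition state of the bromo member, and at the transition state of the methyl member, C5-O2 is further along than C3-C6. Where on the path does this point lie? The transition state is central in both members.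

And where does the step end? The reaction energy in electronic energy between the separate, relaxed molecules of the two sides at ωB97M-V/def2-TZVP//B3LYP-D3(BJ)/def2-SVP in the gas phase for the bromo member, -32.7 kcal/mol, is lower than that for the methyl member, -30.9 kcal/mol.

Finally, what do the energies at the level of the geometries say? The barrier in electronic energy above the separated molecules at B3LYP-D3(BJ)/def2-SVP in the gas phase for the bromo member, 10.5 kcal/mol, is lower than that for the methyl member, 15.4 kcal/mol.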